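The question is what barrier the step joining `[O:9]=[CH:6]CO` and `C/[CH:3]=[C:8](/C)[NH2:5]` has at several levels of theory, all applied to the same optimised structures.

C6-C3 forms and O9-H5 forms, while N5-H5 breaks. C3-C8 drops to a single bond, C8-N5 rises to a double bond, and C6-O9 drops to a single bond. Read from the drawings, H5 leaves the nitrogen N5 and ends on the oxygen O9, which becomes a hydroxyl group on C6. The carbon C3 carries a methyl group and ends bonded to C6, the carbon that carries the hydroxymethyl group. N5 keeps its other hydrogen. The hydroxymethyl group and the methyl groups on C3 and C8 take no part in the bond changes, and the two molecules end as the single product `[H]/N=C(/C)C(C)C(O)CO`.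

At the saddle point of this step the reacting atoms C3, C8, N5, H5, O9 and C6 form a ring of six atoms. The saddle point and the minima on both sides were optimised at B3LYP-D3(BJ)/def2-SVP in the gas phase. Every other level in this answer is a single point on those structures.

Two things are open. What barrier does each level give for these structures? And how far does each number stand from the one at the level of the geometry?

For the whole answer, the level is B3LYP-D3(BJ)/def2-SVP in the gas phase and the energies are given in electronic energy, unless something else is named; a barrier is counted from the separated molecules. The geometry's own level gives a barrier of 19.7 kcal/mol in electronic energy above the separated molecules at B3LYP-D3(BJ)/def2-SVP in the gas phase.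

The single points come next, one functional after another. The first of them gives a barrier of 27.6 kcal/mol in electronic energy above the separated molecules at B3LYP/def2-SVP//B3LYP-D3(BJ)/def2-SVP in the gas phase. The second comes out as a barrier of 23.4 kcal/mol in electronic energy above the separated molecules at M06-2X/def2-TZVP//B3LYP-D3(BJ)/def2-SVP in the gas phase. The third yields a barrier of 25.0 kcal/mol in electronic energy above the separated molecules at ωB97M-V/def2-TZVP//B3LYP-D3(BJ)/def2-SVP in the gas phase.

Now the shifts, each taken against the geometry's own level, in the same order of levels. For the first single point, going from B3LYP-D3(BJ)/def2-SVP to B3LYP/def2-SVP//B3LYP-D3(BJ)/def2-SVP, in electronic energy in the gas phase, raises the barrier, counted from the separated molecules, by 7.9 kcal/mol. For the second, going from B3LYP-D3(BJ)/def2-SVP to M06-2X/def2-TZVP//B3LYP-D3(BJ)/def2-SVP, in electronic energy in the gas phase, raises the barrier, counted from the separated molecules, by 3.7 kcal/mol. For the third, going from B3LYP-D3(BJ)/def2-SVP to ωB97M-V/def2-TZVP//B3LYP-D3(BJ)/def2-SVP, in electronic energy in the gas phase, raises the barrier, counted from the separated molecules, by 5.3 kcal/mol.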